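At the reactant end of the path every bond stands as drawn on the left of `C[C:2]#[N+:6][C-:5](C)[CH:1]=[C:9](C)[CH3:3]>>C/[CH:2]=[N:6]/[C:5](C)=[CH:1]\[C:9](C)=[CH2:3]`. On that side N6 bears a formal positive charge and C5 a formal negative charge. C2 is the nitrile carbon; it carries a methyl group and a triple bond to N6. C5 carries a methyl group and the vinyl group made of C1 and C9. C9 carries a methyl group and C3, itself a methyl carbon, and H3 is one of the three hydrogens on C3. The step drawn here, read from left to right, is a [1,6] shift of hydrogen from a methyl group, cis to the dipole on the far carbon of the vinyl group, to the nitrile carbon of a C-vinyl nitrile ylide, giving a 2-azatriene. Reading the two sides against each other names the bonds at stake. H3-C2 forms and H3-C3 breaks. Between these two carbons the chain runs C3, C9, C1, C5, N6, C2, six atoms in all. Along that chain C3-C9 rises to a double bond, C9-C1 drops to a single bond and C1-C5 rises to a double bond. On the right C2 is doubly bonded to N6, and N6 and C5 carry no formal charge. Open are the place of the transition state, the height of the barrier and the energy of the whole step.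

The setting, unless another is named: electronic energy, B3LYP-D3(BJ)/def2-SVP, the gas phase, with a barrier measured from the minimum at the reactant end of the path. By bond order is meant the Wiberg bond order in the IAO basis. The path has a single stage. The atoms to follow are H3, C2 and C3, and the distances of H3 to the two carbons come with each point of the path. 26% into the stretch of the path in which the bonds change, the electronic energy at B3LYP-D3(BJ)/def2-SVP in the gas phase stands at 5.7 kcal/mol above the minimum at the reactant end of the path; H3-C2 is 1.91 Å long (bond order 0.09), H3-C3 is 1.12 Å long (0.86). Where on the way of H3 from C3 to C2 does the transition state lie? The transition state comes at 62% of the stretch of the path in which the bonds change. How far along are the bonds of the chain from C3 to C2 at that point? Judged by how far the bond changes have come at the transition state, 44% on average (under 40% early, over 60% late), the transition state is central; the per cent of the stretch says where it lies on the way, which is another measure. What separates H3 from C2 and from C3 there? 62% into the stretch of the path in which the bonds change, the electronic energy at B3LYP-D3(BJ)/def2-SVP in the gas phase stands at 10.9 kcal/mol above the minimum at the reactant end of the path; H3-C2 is 1.42 Å long (bond order 0.40), H3-C3 is 1.31 Å long (0.53). How high is the barrier to moving H3? The calculation gives a barrier of 10.9 kcal/mol above the minimum at the reactant end of the path, in electronic energy at B3LYP-D3(BJ)/def2-SVP in the gas phase; beside it stands a barrier of 14.3 kcal/mol above the minimum at the reactant end of the path, in electronic energy at ωB97M-V/def2-TZVP//B3LYP-D3(BJ)/def2-SVP in the gas phase.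

Then H3-C2 and H3-C3 come up once more. 75% into the stretch of the path in which the bonds change, the electronic energy at B3LYP-D3(BJ)/def2-SVP in the gas phase stands at 5.1 kcal/mol above the minimum at the reactant end of the path; H3-C2 is 1.17 Å long (bond order 0.72), H3-C3 is 1.61 Å long (0.20). From the point at 75% of that stretch the energy has 24.0 kcal/mol yet to fall to the minimum at the product end of the path. The step has a reaction energy that comes to -18.9 kcal/mol between the minima at the two ends of the path, in electronic energy at B3LYP-D3(BJ)/def2-SVP in the gas phase.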